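What barrier does this step have, and what allowance belongs on a next step of its kind?

Look first at what sits on the reacting atoms in `[H]/[N:8]=[N:6]/[N:3](C)[CH2:7]C>>[H]/[N:8]=[N+:6](/[N-:3]C)[CH2:7]C`. The reactant is an open chain of three nitrogens, with N3 at one end, N6 in the middle and N8 at the other end. N3 carries two carbon groups: a methyl group, and an ethyl group attached through its methylene carbon, C7. Besides its bond to N3, C7 bears two hydrogens and a methyl group. N6 carries no group of its own; its neighbours are N3 and N8. N8 carries one hydrogen. The whole molecule is neutral, with no formal charge on any atom.

A class means here the same pattern of bonds that form, break or change their order, between the same elements; its members are steps of two public data sets, computed anew.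

In this step the reacting atoms are one carbon and three nitrogens. The ethyl group changes its nitrogen: C7 leaves N3 and attaches to N6, the neighbouring atom in the chain. C7-N6 forms and C7-N3 breaks, one bond of each kind, and the ethyl group stays whole. The bond between N6 and N8 is drawn double on both sides of the arrow, and N3 and N6 stay joined. What is new in the product sits at the two nitrogens of the shift: N6 now bears the ethyl group and a formal positive charge, and N3 bears the methyl group alone and a formal negative charge. The product as drawn is neutral overall, with the two opposite formal charges on adjacent nitrogens.

Barriers from the minimum at the reactant end of the path, in electronic energy, in the gas phase, on geometries optimised at B3LYP-D3(BJ)/def2-SVP. From B3LYP/def2-SVP to B3LYP-D3(BJ)/def2-SVP this step's barrier goes from 74.1 kcal/mol to 74.0 kcal/mol: by -0.1 kcal/mol. That move has a median of +0.3 kcal/mol in its class (59 steps computed alike) and runs from -0.6 kcal/mol to +0.7 kcal/mol in eight of ten: this step lies inside that span. A small median move, +0.3 kcal/mol: what counts on a next step of this class computed alike is the allowance, 0.9 kcal/mol around the barrier at B3LYP/def2-SVP with the median added: it held in eight of ten or more of these steps. For this step the sum is 74.4 kcal/mol and the barrier at B3LYP-D3(BJ)/def2-SVP 74.0 kcal/mol: 0.4 kcal/mol apart, within the allowance; without the median added the miss is 0.1 kcal/mol; this step is itself among the 59 steps counted.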